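I begin with the bonds that must change in `COC(=O)C[N@H+:3](C)[BH3-:8].C[CH:1]=[O:7]>>COC(=O)C[N:3](C)[BH2:8].C[CH2:1][OH:7]`. H3-O7 and H8-C1 form. H3-N3 and B8-H8 break. Now I read the atoms. H3 is bonded to N3. H8 is bonded to B8. These two atoms are neighbours, so both hydrogens leave from one small part of the molecule. They land on the two ends of the carbonyl group: the former H8 on C1, the former H3 on O7. C1-O7 drops to a single bond. The product of that side is the ethanol drawn on the right. N3 keeps its methyl group and its methylene arm with the ester group.

The step drawn here, read from left to right, is a transfer of two hydrogens from an amine borane to a carbonyl group.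

Now the structures behind the energies. The saddle point and the minima on both sides were optimised at B3LYP-D3(BJ)/def2-SVP. Every other level is a single point on those geometries. I have three questions. How high is the barrier at the level of the geometry? What does each other level give for this one saddle point? How large is each shift against the level of the geometry?

Unless the sentence names something else, read every energy as electronic energy at B3LYP-D3(BJ)/def2-SVP in the gas phase and every barrier as measured from the separated molecules.

My reference for the step is a barrier of 3.8 kcal/mol at B3LYP-D3(BJ)/def2-SVP in the gas phase, in electronic energy, above the separated molecules. I go on, one functional after another. The next single point gives a barrier of 8.9 kcal/mol at M06-2X/def2-TZVP//B3LYP-D3(BJ)/def2-SVP in the gas phase, in electronic energy, above the separated molecules. Then comes a barrier of 4.8 kcal/mol at PBE0-D3(BJ)/def2-TZVP//B3LYP-D3(BJ)/def2-SVP in the gas phase, in electronic energy, above the separated molecules. Two levels remain, one name with two basis sets. One of them gives a barrier of 6.2 kcal/mol at ωB97X-D/def2-SVP//B3LYP-D3(BJ)/def2-SVP in the gas phase, in electronic energy, above the separated molecules. Its partner has a barrier of 10.3 kcal/mol at ωB97X-D/def2-TZVP//B3LYP-D3(BJ)/def2-SVP in the gas phase, in electronic energy, above the separated molecules.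

Now the two ends of the step. What separates the two sides at each level? I keep the order. My reference here is a reaction energy of -17.4 kcal/mol at B3LYP-D3(BJ)/def2-SVP in the gas phase, in electronic energy, between the separate, relaxed molecules of the two sides. The next single point gives a reaction energy of -20.1 kcal/mol at M06-2X/def2-TZVP//B3LYP-D3(BJ)/def2-SVP in the gas phase, in electronic energy, between the separate, relaxed molecules of the two sides. Then comes a reaction energy of -18.1 kcal/mol at PBE0-D3(BJ)/def2-TZVP//B3LYP-D3(BJ)/def2-SVP in the gas phase, in electronic energy, between the separate, relaxed molecules of the two sides. The pair of basis sets gives a reaction energy of -18.5 kcal/mol at ωB97X-D/def2-SVP//B3LYP-D3(BJ)/def2-SVP in the gas phase, in electronic energy, between the separate, relaxed molecules of the two sides, and then a reaction energy of -17.9 kcal/mol at ωB97X-D/def2-TZVP//B3LYP-D3(BJ)/def2-SVP in the gas phase, in electronic energy, between the separate, relaxed molecules of the two sides.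

That leaves the third question. I return to the barrier and take the levels in turn. To begin, in electronic energy in the gas phase, the change from B3LYP-D3(BJ)/def2-SVP to M06-2X/def2-TZVP//B3LYP-D3(BJ)/def2-SVP raises the barrier, counted from the separated molecules, by 5.1 kcal/mol. Second in line, in electronic energy in the gas phase, the change from B3LYP-D3(BJ)/def2-SVP to PBE0-D3(BJ)/def2-TZVP//B3LYP-D3(BJ)/def2-SVP moves the barrier, counted from the separated molecules, by 1.0 kcal/mol: the two values count as about the same. Third, in electronic energy in the gas phase, the change from B3LYP-D3(BJ)/def2-SVP to ωB97X-D/def2-SVP//B3LYP-D3(BJ)/def2-SVP raises the barrier, counted from the separated molecules, by 2.4 kcal/mol. Finally, in electronic energy in the gas phase, the change from B3LYP-D3(BJ)/def2-SVP to ωB97X-D/def2-TZVP//B3LYP-D3(BJ)/def2-SVP raises the barrier, counted from the separated molecules, by 6.5 kcal/mol.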